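`C[C:7](=O)[O:8]/[CH:3]=[CH:4]\[C:2](C1CC1)=[O:5]`

The bond to make is O5-C7 and the bond to break is O8-C7, in `C[C:7](=O)[O:8]/[CH:3]=[CH:4]\[C:2](C1CC1)=[O:5]>>C[C:7](=O)[O:5]/[C:2](C1CC1)=[CH:4]\[CH:3]=[O:8]`.

As drawn, from left to right, this step is a 1,5-shift of an acyl group between the two oxygens of an enol ester of a 1,3-dicarbonyl compound.

Take the left-hand molecule atom by atom. C2 is a ketone carbon: it holds O5 as its carbonyl oxygen and carries the cyclopropyl group. C2 is joined to C4, and C4 is double-bonded to C3. C4 and C3 each carry one hydrogen. C3 also holds O8, and O8 holds the acetyl group, whose carbonyl carbon is C7. Besides O8, C7 carries a methyl group and its own carbonyl oxygen, which has no label. The double bond between C3 and C4 is drawn with O8 and C2 on the same side.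

Now walk along the chain O5, C2, C4, C3, O8. That is five atoms with an oxygen at each end, and C7 passes from one end to the other. O5-C7 forms, so O5 becomes the ester oxygen. O8-C7 breaks, so O8 is left on C3 alone. C3-O8 rises to a double bond, and C3 becomes an aldehyde carbon that still bears its hydrogen. O5-C2 drops to a single bond. C2-C4 rises to a double bond, and C4-C3 drops to a single bond. The double bonds have traded places along the chain.

Look at what the right-hand molecule carries. C2 now holds the cyclopropyl group, the ester oxygen O5 and the double bond to C4, and it has no hydrogen. In the left-hand molecule the carbon in that role is C3, which bears a hydrogen. The double bond of the product is drawn with O5 and C3 on the same side. The cyclopropyl group stays on C2 throughout, and the methyl group stays on C7. The two molecules are isomers, each with one acetyl group on one oxygen and a carbonyl oxygen at the other end of the chain.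

Energies are electronic, at B3LYP-D3(BJ)/def2-SVP in the gas phase, counted from the minimum at the reactant end of the path; how far a bond has come means the share made of its change in Wiberg bond order between the path's two ends. 12.2 kcal/mol up to the saddle point, +0.7 kcal/mol from end to end of the path. The saddle point in numbers: O5-C7 1.75 Å (bond order 0.46) and O8-C7 1.77 Å (bond order 0.45). The 73 steps of its class, computed alike, have a median of 50% for how far the two forming and breaking bonds have come at the saddle point, and eight of ten lie between 49% and 51%; here it is 50% on the mean: this step lies at that median. Cut in two at their median reaction energy, +0.3 kcal/mol, these steps part so: the half with the lower reaction energies has its saddle points at a median of 50%, the other half at 51%: in this class the two halves do not part clearly; this step is of the half with the higher reaction energies. From class to class: of the 87 classes computed alike, the third whose median reaction energies are the most downhill (-107.9 kcal/mol to -31.5 kcal/mol) has its classes' saddle points at a median of 27%, the middle third 39%, the third at the uphill end (-9.5 kcal/mol to +39.7 kcal/mol) 51%; this step's class, at +0.3 kcal/mol, is of the last third; for related steps textbooks know this direction, the more downhill the earlier the saddle point, as the Hammond postulate.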